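The forecaster thought at once of one ring closing between two molecules: `CO[C:3](C)=[C:8]=O.COC(C[CH:5]=[O:6])OC>>COC(C[C@@H:5]1[C@:3](C)(OC)[C:8](=O)[O:6]1)OC`.

The step drawn here, read from left to right, is a [2+2] cycloaddition of a ketene with a carbonyl compound to a beta-lactone.

Partner A is `CO[C:3](C)=[C:8]=O`, which bears C3 and C8, and partner B is `COC(C[CH:5]=[O:6])OC`, which bears C5 and O6.

I read the drawing for myself before anything else. C3 carries a methyl group and a methoxy group, and it is double-bonded to C8. C8 carries one oxygen by a double bond. C5 is the aldehyde carbon, double-bonded to O6. A methylene group links C5 to a carbon with two methoxy groups, and that end of the molecule stays untouched. Now the changes, one at a time. C3-C5 forms. C8-O6 forms. C3-C8 drops to a single bond. C5-O6 drops to a single bond. The product as drawn carries a four-membered ring. Its ring carbon next to the ring oxygen keeps its hydrogen, and its other ring carbons are joined to each other. I have the atoms straight, so I go back to the forecaster's line of thought.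

The forecaster reasoned that C8 would be strongly electrophilic. It reasoned that C3 would be the nucleophilic end of the ketene. It expected the methoxy group on C3 to raise the electron density there, which is probably mistaken, as that group withdraws inductively from C3 and any resonance donation goes towards C8. It expected C5 to be an ordinary electrophilic carbonyl carbon and O6 to be the nucleophile. That pairing should put O6 onto C8 and C3 onto C5, both in one transition state. With an oxygen on the ketene and an unactivated aldehyde opposite, the forecaster expected C8-O6 to lead. It expected the C8-O6 distance to come out short and the C3-C5 distance to stay longer. The forecaster reasoned that an uncatalysed closure would have to pay for twisting the ketene and for separating charge. The forecaster judged that this bill would set the barrier. With one bond ahead and the other beginning, the forecaster concluded that the transition state would be central overall.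

Now I leave the structures and turn to the calculation. I need a convention before any energy. Unless something else is named, an energy here is an electronic energy at ωB97M-V/def2-TZVP on geometries from B3LYP-D3(BJ)/def2-SVP in the gas phase, and a barrier is counted from the complex of the two partners.

What does each partner pay to take up its new shape? The electronic distortion energy of partner B at B3LYP-D3(BJ)/def2-SVP in the gas phase, 7.4 kcal/mol, is smaller than that of partner A, 25.7 kcal/mol. Against that cost stands an electronic interaction energy of -20.2 kcal/mol between the two distorted partners at the transition state at B3LYP-D3(BJ)/def2-SVP in the gas phase.

I write that down and move to the frontier orbitals. Partner A comes first, with the HOMO of partner A at -5.9 eV at B3LYP-D3(BJ)/def2-SVP and the LUMO of partner A at -1.3 eV at B3LYP-D3(BJ)/def2-SVP. Partner B has the HOMO of partner B at -7.1 eV at B3LYP-D3(BJ)/def2-SVP and the LUMO of partner B at -0.9 eV at B3LYP-D3(BJ)/def2-SVP. I compare the two pairings. The gap from the HOMO of partner B to the LUMO of partner A at B3LYP-D3(BJ)/def2-SVP, 5.8 eV, is larger than the gap from the HOMO of partner A to the LUMO of partner B at B3LYP-D3(BJ)/def2-SVP, 5.0 eV.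

Now the height of the climb. In the calculation, on the geometries optimised at B3LYP-D3(BJ)/def2-SVP, the saddle point's and those of the minima on both sides, the barrier in electronic energy above the complex of the two partners in the gas phase comes to 19.6 kcal/mol at B3LYP-D3(BJ)/def2-SVP, 16.1 kcal/mol at PBE0-D3(BJ)/def2-SVP, 22.2 kcal/mol at ωB97X-D/def2-SVP, 24.3 kcal/mol at ωB97X-D/def2-TZVP and 23.6 kcal/mol at ωB97M-V/def2-TZVP. The blind forecast of 27.0 kcal/mol for the barrier in electronic energy above the complex of the two partners at ωB97M-V/def2-TZVP//B3LYP-D3(BJ)/def2-SVP in the gas phase was 3.4 kcal/mol too high. For the step as a whole I note a reaction energy of -39.3 kcal/mol in electronic energy between the minima at the two ends of the path at ωB97M-V/def2-TZVP//B3LYP-D3(BJ)/def2-SVP in the gas phase.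

Next comes the geometry at the saddle point, and I take the forming bonds one at a time. The optimised structure has C3-C5 at 2.56 Å at the transition state. The forecast of 2.25 Å for C3-C5 was 0.31 Å too short. The same bond then ends at C3-C5 at 1.55 Å at the product end of the path.

I turn to the other forming bond. It stands at C8-O6 at 1.59 Å at the transition state. The forecast of 1.90 Å for C8-O6 was 0.31 Å too long. Its path finishes at C8-O6 at 1.36 Å at the product end of the path.

Lengths are settled, and one more convention comes in now: by bond order is meant the Wiberg bond order in the IAO basis, by charge the IAO charge, at B3LYP-D3(BJ)/def2-SVP.

How far have the bonds come? The forming pair shows a bond order of 0.25 for C3-C5 at the transition state and a bond order of 0.62 for C8-O6. The two drawn double bonds show a bond order of 1.32 for C3-C8 and a bond order of 1.37 for C5-O6. Between the partners, partner A has taken up 0.13 e of charge at the transition state.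

I put the forming bonds on one scale. C3-C5 has covered 27% of the way to its product bond order at the transition state, and C8-O6 has covered 58% of the way to its product bond order. On average the two forming bonds stand at 42% of their change in bond order. The blind forecast that the transition state would be central holds: the transition state is central.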